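Which groups sit next to the reacting atoms? You can read them off the drawing: `C[C:4]1=[C:6](C(F)(F)F)[C@H:9]2[CH:11]=[CH:5][C@@H:8]1[C:1](=O)[O:2]2>>O=[C:1]=[O:2].C[c:4]1[cH:8][cH:5][cH:11][cH:9][c:6]1C(F)(F)F`. As drawn, from left to right, this step is a retro-Diels-Alder loss of carbon dioxide from the bicyclic adduct of a 2-pyrone and an alkyne. Start on the left. C8 and C9 are the two bridgeheads, each carrying one hydrogen. C8 is bonded to C4, which bears the methyl group, and C9 is bonded to C6, which bears the trifluoromethyl group. C4 and C6 are joined by a double bond, and C5 and C11, each with one hydrogen, share the other double bond. The six carbons C4, C6, C9, C11, C5 and C8 form a six-membered ring, and a two-atom bridge spans it: C1, a carbonyl carbon, is attached to C8, and O2 joins C1 to C9. What stands on the right? Two separate molecules: carbon dioxide, made of C1, its carbonyl oxygen and O2, and a benzene ring with the methyl group on C4 and the trifluoromethyl group on the neighbouring C6. Which bonds go? C8-C1 breaks and C9-O2 breaks. And which are new? No two atoms that were apart in the reactant end up bonded, and O2-C1 rises to a double bond. The two levels differ in how the energy is computed, not in the structures: the geometries are those of B3LYP-D3(BJ)/def2-SVP; electronic energies in the gas phase are used throughout; by reaction energy is meant the difference between the separate, relaxed molecules of the two sides. This step's reaction energy is -52.3 kcal/mol at B3LYP/def2-SVP and -47.0 kcal/mol at B3LYP-D3(BJ)/def2-SVP, a shift of +5.3 kcal/mol. In this class, with 367 steps counted, the shift has its median at +5.7 kcal/mol; +5.4 kcal/mol to +6.4 kcal/mol holds eight of ten; this step is among those counted and lies under that span. Given a further step of the class, the estimate of the reaction energy at B3LYP-D3(BJ)/def2-SVP is the value at B3LYP/def2-SVP plus 5.7 kcal/mol, with a margin of 0.7 kcal/mol, that span's farthest reach from its median; it is the shift's spread that the margin measures: how near either level comes to the true value is another matter. Worked on this step, -52.3 kcal/mol plus 5.7 kcal/mol makes -46.6 kcal/mol, where B3LYP-D3(BJ)/def2-SVP gives -47.0 kcal/mol; the two values lie 0.4 kcal/mol apart, inside the margin; a step beyond the span's end nearer the median can still lie inside the margin, which is the span's longer side.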